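`C[C:10]([CH3:9])=[C:2](C)[N-:6][N+:8]#[C:7]C1OCCO1`

H9-C7 is the bond to be made and H9-C9 the bond to be broken in the reaction `C[C:10]([CH3:9])=[C:2](C)[N-:6][N+:8]#[C:7]C1OCCO1>>C[C:10](=[CH2:9])/[C:2](C)=[N:6]\[N:8]=[CH:7]\C1OCCO1`. As drawn, from left to right, this step is a [1,6] shift of hydrogen from a methyl group, cis to the dipole on the far carbon of the vinyl group, to the nitrile carbon of an N-vinyl nitrile imine, giving an azine. This shift is one of two rival steps of this nitrile imine, and this calculation does not show it to beat the other, ring closure to a 4H-pyrazole. The reactant is a nitrile imine in which N6 bears a formal negative charge and N8 a formal positive charge. C7 carries a single substituent, a carbon of a five-membered ring that holds two oxygen atoms, and this ring carbon stands between the two oxygens. N6 is bonded to C2, which carries a methyl group and is doubly bonded to C10. C10 carries a second methyl group and also C9, the methyl carbon that holds H9 and two further hydrogens. The product is a neutral azine, and both formal charges are gone. H9 passes from C9 to C7, which then bears the former H9, N8 and the ring carbon. C9 becomes a methylene end, and C9-C10 rises to a double bond. C10-C2 drops to a single bond, and C2-N6 rises to a double bond. N8-C7 drops from a triple to a double bond. A reaction energy is the difference between the reactant and the product, each at its lowest located minimum; all energies are electronic energies in the gas phase; the geometries come from B3LYP-D3(BJ)/def2-SVP and stay the same at both levels. The reaction energy of this step is -18.5 kcal/mol at B3LYP-D3(BJ)/def2-SVP, -24.4 kcal/mol at ωB97M-V/def2-TZVP: the reaction energy shifts by -5.9 kcal/mol. Over 99 counted steps of this class, the median shift is -7.2 kcal/mol, with eight of ten between -8.6 kcal/mol and -5.9 kcal/mol; this step is among those counted and lies at the upper end of that span. Given a further step of the class, the estimate of the reaction energy at ωB97M-V/def2-TZVP is the value at B3LYP-D3(BJ)/def2-SVP less 7.2 kcal/mol, allowing 1.4 kcal/mol, as far as that span reaches from the median; the margin tells how well the one level can stand in for the other in this class, not how accurate either is. On this step: -18.5 kcal/mol less 7.2 kcal/mol gives -25.7 kcal/mol; at ωB97M-V/def2-TZVP the calculation gives -24.4 kcal/mol, 1.3 kcal/mol away, inside the margin; the rule aside, 5.9 kcal/mol separates the value at B3LYP-D3(BJ)/def2-SVP from the value at ωB97M-V/def2-TZVP.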